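`C[n:5]1[n:3][n:8][c:6](-c2ccc(C3OCCO3)cc2)[n:1]1`

Start with what can be checked by eye. The reactant is a five-membered ring of four nitrogens and one carbon. A methyl group sits on N5 and an aryl ring on C6, and the para position of that aryl ring carries a cyclic acetal. The step as drawn is `C[n:5]1[n:3][n:8][c:6](-c2ccc(C3OCCO3)cc2)[n:1]1>>C[N-:5][N+:1]#[C:6]c1ccc(C2OCCO2)cc1.[N:3]#[N:8]`.

The step drawn here, read from left to right, is a loss of dinitrogen from a 2,5-disubstituted tetrazole to a nitrile imine.

What has to give way? Two bonds must break, C6-N8 and N5-N3. N3 and N8 leave as dinitrogen, and N5, N1 and C6 remain as a chain of three atoms that carries the methyl and aryl groups.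

What should that cost? The forecaster reasoned that the cost would come from giving up the stabilization of the ring and from forcing its atoms into the nearly linear nitrile imine geometry. It judged that the methyl group would help only slightly and that the aryl ring would give some relief through conjugation. It assumed that the remote acetal would do almost nothing. The forecaster argued that the triple bond of dinitrogen would repay a good deal of the cost. It expected the step to stay uphill on the electronic scale.

How high is the saddle point? Before any number, the terms of the count need fixing. Energies are given in electronic energy at ωB97M-V/def2-TZVP//B3LYP-D3(BJ)/def2-SVP in the gas phase, unless something else is named, and a barrier is counted from the reactant at its lowest located minimum. The calculation arrives at a barrier in electronic energy above the reactant at its lowest located minimum at ωB97M-V/def2-TZVP//B3LYP-D3(BJ)/def2-SVP in the gas phase that comes to 51.8 kcal/mol.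

The blind forecast of 43.0 kcal/mol for the barrier in electronic energy above the reactant at its lowest located minimum at ωB97M-V/def2-TZVP//B3LYP-D3(BJ)/def2-SVP in the gas phase lies 8.8 kcal/mol under the calculated value.

Is the reactant end of the path a separate starting point? The path from that end carries a barrier in electronic energy above the minimum at the reactant end of the path at ωB97M-V/def2-TZVP//B3LYP-D3(BJ)/def2-SVP in the gas phase that comes to 51.8 kcal/mol.

What happens when the geometries stay and the electronic method changes? With the saddle point and the minima on both sides kept as optimised at B3LYP-D3(BJ)/def2-SVP, the barrier in electronic energy above the reactant at its lowest located minimum in the gas phase comes to 44.0 kcal/mol at B3LYP-D3(BJ)/def2-SVP, 42.8 kcal/mol at B3LYP/6-31G(d), 50.4 kcal/mol at M06-2X/6-311+G(d,p), 51.6 kcal/mol at ωB97X-D/6-311+G(d,p) and 51.8 kcal/mol at ωB97M-V/def2-TZVP. How far does each move away from the geometry's own level reach? Going from B3LYP-D3(BJ)/def2-SVP to B3LYP/6-31G(d)//B3LYP-D3(BJ)/def2-SVP, in electronic energy in the gas phase, lowers the barrier, counted from the reactant at its lowest located minimum, by 1.3 kcal/mol. Next, going from B3LYP-D3(BJ)/def2-SVP to M06-2X/6-311+G(d,p)//B3LYP-D3(BJ)/def2-SVP, in electronic energy in the gas phase, raises the barrier, counted from the reactant at its lowest located minimum, by 6.4 kcal/mol. Then, going from B3LYP-D3(BJ)/def2-SVP to ωB97X-D/6-311+G(d,p)//B3LYP-D3(BJ)/def2-SVP, in electronic energy in the gas phase, raises the barrier, counted from the reactant at its lowest located minimum, by 7.6 kcal/mol.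

The medium is the last thing to question, with two continuum models in each of two media. Going from the gas phase to a conductor-like polarizable continuum model of toluene at B3LYP-D3(BJ)/def2-SVP, in electronic energy, raises the barrier, counted from the reactant at its lowest located minimum, by 1.9 kcal/mol, and going from the gas phase to the SMD (solvation model based on density) continuum model of toluene at B3LYP-D3(BJ)/def2-SVP, in electronic energy, raises the barrier, counted from the reactant at its lowest located minimum, by 2.8 kcal/mol. Turning to the second medium, going from the gas phase to a conductor-like polarizable continuum model of acetonitrile at B3LYP-D3(BJ)/def2-SVP, in electronic energy, raises the barrier, counted from the reactant at its lowest located minimum, by 3.3 kcal/mol, and going from the gas phase to the SMD (solvation model based on density) continuum model of acetonitrile at B3LYP-D3(BJ)/def2-SVP, in electronic energy, raises the barrier, counted from the reactant at its lowest located minimum, by 4.5 kcal/mol.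

Where does the step lead? The path ends with a 25.2 kcal/mol reaction energy in electronic energy between the minima at the two ends of the path at B3LYP-D3(BJ)/def2-SVP in the gas phase. Its two ends also carry a 26.9 kcal/mol reaction energy in electronic energy between the minima at the two ends of the path at ωB97M-V/def2-TZVP//B3LYP-D3(BJ)/def2-SVP in the gas phase. The separated products show a 28.5 kcal/mol reaction energy in electronic energy between the separate, relaxed molecules of the two sides at ωB97M-V/def2-TZVP//B3LYP-D3(BJ)/def2-SVP in the gas phase.

The blind forecast of 22.0 kcal/mol for the reaction energy in electronic energy between the separate, relaxed molecules of the two sides at ωB97M-V/def2-TZVP//B3LYP-D3(BJ)/def2-SVP in the gas phase lies 6.5 kcal/mol under the calculated value.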